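What could be seen before any energy was at hand? The forecaster had the drawn molecules, the list of bonds that change, and nothing numerical. Partner A is `C=CCOC(=O)[CH:1]=[CH2:9]`, which bears C1 and C9, and partner B is `C[C:7](=[O:5])[O:8][OH:4]`, which bears O4, O5, H4, C7 and O8. Read off the drawing, O4 is handed over to the double bond: C1-O4 forms and C9-O4 forms, which closes a three-membered ring in the product. On the other molecule O4-O8 breaks and O4-H4 breaks, while H4-O5 forms, and what remains leaves as `CC(=O)O`. What stayed hidden was every height and every distance on the way.

The forecaster reasoned that the transfer of oxygen from a peracid is electrophilic and should go fastest with an alkene rich in electrons. It reasoned that the conjugated ester group pulls density out of the double bond, so the barrier should lie above that of a plain terminal alkene. The allyl tail was expected to stay out of the event. The forecaster argued that such an alkene should push the transition state later, and that O4-O8 would have to stretch further before the carbon-oxygen bonds could pay back. The hydrogen shift was expected to trail the oxygen-oxygen cleavage, so O4-H4 should be only slightly stretched. Weighing the peroxide stretch and the partial carbon-oxygen bonds, the forecaster concluded that the transition state would be central.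

What has to be known first is the geometry of the peroxide bond. The optimised path starts with O4-O8 measuring 1.43 Å at the reactant end of the path, and the saddle point has O4-O8 measuring 1.85 Å at the transition state. On this distance, the forecast of 1.90 Å for O4-O8 came out 0.05 Å too long, which counts as a hit.

How does the hydroxyl hydrogen stand at the same point? The path begins with O4-H4 measuring 0.99 Å at the reactant end of the path and reaches O4-H4 measuring 1.02 Å at the transition state. The forecast of 1.06 Å for O4-H4 came out 0.04 Å too long, which counts as a hit. Its new partner is still distant: O4-H4 at the transition state, 1.02 Å, is shorter than H4-O5, 1.57 Å.

Where are the two carbon ends? In the computed structure, C9-O4 at the transition state, 1.88 Å, is shorter than C1-O4, 2.15 Å.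

Distances alone do not say how much bonding has changed, and a second yardstick is needed; the bond orders are of Wiberg's kind, in the IAO basis and the charges are IAO charges, at B3LYP-D3(BJ)/def2-SVP. For the peroxide link, O4-O8 has covered 48% of the way to its product bond order at the transition state, and C9-O4 has covered 45% of the way to its product bond order. At the inner carbon, C1-O4 has covered 31% of the way to its product bond order. For the hydrogen, O4-H4 has covered 14% of the way to its product bond order, and H4-O5 has covered 14% of the way to its product bond order. The sequence of the proton is settled too: along the path O4-O8 changes before O4-H4. Over all five bonds, the several forming and breaking bonds have made 30% of their change in bond order on average at the transition state. As to the place of the saddle point on the path, the blind forecast that the transition state would be central does not hold: the transition state is early.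

Which motion carries the system over the top? The vibrational analysis shows a single imaginary frequency of 487i cm-1; in it C9-O4 makes up 41% of the stretching of the several forming and breaking bonds in the imaginary mode, and O4-O8 makes up 31% of the stretching of the several forming and breaking bonds in the imaginary mode.

Now the energies, which need a convention: energies are given in electronic energy at M06-2X/def2-TZVP//B3LYP-D3(BJ)/def2-SVP in the gas phase, unless something else is named, and a barrier is counted from the complex of the two partners. What does it cost to bring each molecule into shape? Counted from the free molecules, the 3.1 kcal/mol of electronic energy to distort partner A, the 28.2 kcal/mol of electronic energy to distort partner B and the electronic interaction energy of -16.1 kcal/mol between them add up to the barrier of 15.2 kcal/mol in electronic energy above the separated molecules at B3LYP-D3(BJ)/def2-SVP in the gas phase.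

How high is the climb from the complex, the quantity that was asked for? The calculation finds a barrier of 37.0 kcal/mol in electronic energy above the complex of the two partners at M06-2X/def2-TZVP//B3LYP-D3(BJ)/def2-SVP in the gas phase. The blind forecast of 21.0 kcal/mol for the barrier in electronic energy above the complex of the two partners at M06-2X/def2-TZVP//B3LYP-D3(BJ)/def2-SVP in the gas phase came out 16.0 kcal/mol too low. M06-2X/def2-TZVP puts the barriers of this class too high, and here B3LYP-D3(BJ)/def2-SVP happens to be the better guide: in the gas phase it gives this step an electronic barrier of 24.3 kcal/mol above the complex of the two partners.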